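Groups on the reacting atoms, as drawn in `Br[C:2](=[CH2:3])[N-:1][N+:4]#[C:9]c1ccccc1>>Br[C:2]1=[N:1][N:4]=[C:9](c2ccccc2)[CH2:3]1`: bromine sits on C2, a phenyl group sits on C9, and C3 is a methylene end carrying two hydrogens. The step drawn here, read from left to right, is a 1,5-electrocyclisation of an N-vinyl nitrile imine. The reactant is an open chain of five heavy atoms, running C3, C2, N1, N4, C9, with the bromine and the phenyl group as its two branches. C3 is joined to C2 by a double bond, and C2 is joined to N1 by a single bond. N1 carries a formal negative charge and N4 a formal positive charge. These two nitrogens are joined to each other by a single bond, and N4 is joined to C9 by a triple bond. Neither nitrogen bears a substituent. The bromine stands on an inner carbon of the chain, bonded to both C3 and N1, whereas the phenyl group stands on one chain end, C9. The other chain end, C3, has nothing on it beyond its hydrogens. For the step, the two chain ends meet: C9-C3 is the one new bond, and nothing breaks outright. C2-C3 drops to a single bond. N1-C2 rises to a double bond. C9-N4 is drawn triple on the left and double on the right. No hydrogen moves. The product, `Br[C:2]1=[N:1][N:4]=[C:9](c2ccccc2)[CH2:3]1`, has a new five-membered ring made of C2, N1, N4, C9 and C3, and it carries no formal charges. C3 is now the ring methylene linking the bromine-bearing C2 to the phenyl-bearing C9. On geometries from B3LYP-D3(BJ)/def2-SVP throughout: electronic energies in the gas phase, with barriers from the reactant at its lowest located minimum. Between B3LYP/def2-SVP and B3LYP-D3(BJ)/def2-SVP this step's barrier moves by -1.4 kcal/mol: from 21.9 kcal/mol to 20.5 kcal/mol. For that change the class's median is -1.5 kcal/mol over 99 steps computed alike; eight of ten lie between -2.0 kcal/mol and -0.7 kcal/mol; this step lies inside that span. A next step of this class computed alike: its barrier at B3LYP/def2-SVP plus the class's median, give or take 0.8 kcal/mol, is what to expect at B3LYP-D3(BJ)/def2-SVP: it held in eight of ten or more of these steps. On this step itself 21.9 kcal/mol with the median added gives 20.4 kcal/mol, 0.1 kcal/mol from the 20.5 kcal/mol at B3LYP-D3(BJ)/def2-SVP: within that allowance; with nothing added the two barriers lie 1.4 kcal/mol apart; this step is one of the 99 steps counted.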